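A: The labels in `Cc1c([CH:5]=[O:7])cc(-c2ccc(S(C)(=O)=O)cc2)n1-c1ccccc1.O=[C:1]([C@@H]1CCC[N:9]1[C:8]1=[CH:4]CCCC1)[OH:3]>>Cc1c([C@@H:5]([OH:7])[C@H:4]2CCCC/[C:8]2=[N+:9]2\CCC[C@H]2[C:1](=O)[O-:3])cc(-c2ccc(S(C)(=O)=O)cc2)n1-c1ccccc1` name the bonds to be made and broken. C5-C4 forms, O7-H3 forms, and H3-O3 breaks.

B: What else changes in the drawing?

A: C8-C4 drops to a single bond, N9-C8 rises to a double bond, and C5-O7 drops to a single bond. In the product, N9 carries a formal plus charge and O3 a formal minus charge.

B: How is the step classed?

A: In kind, the step is an addition of a proline enamine to an aldehyde.

B: What sits on the reacting atoms?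

A: C5 is the aldehyde carbon, attached to a pyrrole ring that also bears a methyl group, a phenyl group on the ring nitrogen, and an aryl ring with a methylsulfonyl group. C4 is a ring carbon with one hydrogen, next to C8, and C8 holds N9. H3 sits on O3 of the carboxylic acid group, and the acid carbon C1 stands on the ring carbon next to N9.

B: At the transition state, how far apart are C5 and C4, and is H3 nearer to O3 or to O7?

A: The calculation has C5-C4 at 2.16 Å at the transition state. For the hydrogen, H3-O3 at the transition state, 1.27 Å, is longer than O7-H3, 1.13 Å.

B: What are the lengths in the species on either side?

A: For comparison, the optimised structures have H3-O3 at 0.98 Å at the reactant end of the path, O7-H3 at 0.99 Å at the product end of the path and C5-C4 at 1.57 Å at the product end of the path.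

B: How far has each bond changed at the saddle point?

A: A word on terms: bond orders are Wiberg's, from GFN2-xTB. The two new bonds show C5-C4 with a bond order of 0.35 at the transition state and O7-H3 with a bond order of 0.50. The bond that breaks has H3-O3 with a bond order of 0.31.

B: And the bonds around them?

A: The enamine part has C8-C4 with a bond order of 1.38 and N9-C8 with a bond order of 1.36. The aldehyde group has C5-O7 with a bond order of 1.34, and the acid group has O3-C1 with a bond order of 1.34.

B: How high is the step?

A: For energies, the measure is free energy (298 K, 1 atm, low modes after Grimme) in the gas phase, the zero the separated molecules, save where noted. Geometries and energies come from OrbMol v2, a neural network potential. The step has a barrier of 21.8 kcal/mol. Only one starting conformer was followed. The potential's training target was ωB97M-V/def2-TZVPD, which it reproduces approximately. The energy of the saddle point was lowered by three tenths of a kcal/mol, a correction fitted to DFT on steps of this kind.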